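`C[C:4](C)([CH3:5])[C@:7](C)(N)[NH:2]O`

The ring to keep in mind has four atoms, C4, C5, C7 and N2, in this step: `C[C:4](C)([CH3:5])[C@:7](C)(N)[NH:2]O>>C[C:4](C)([NH:2]O)[C:7](C)(N)[CH3:5]`. All four changing bonds are sides of that ring. C4 carries two methyl groups plus the methyl carbon C5, and it is bonded to C7. C7 carries a methyl group, an amino group and N2, and N2 carries a hydroxyl group. In the product C5 stands on C7 and N2 stands on C4, so the methyl group and the nitrogen trade carbons. C4-C5 breaks, C7-N2 breaks, C7-C5 forms, C4-N2 forms.

Open questions: how long are these four bonds at the saddle point? Do the two migrating groups travel in concert, or does one run ahead? Where between the two ends does the saddle point lie?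

Reference lengths for the breaking pair: the optimised reactant has C4-C5 measuring 1.54 Å at the reactant end of the path and C7-N2 measuring 1.49 Å. For the forming pair, the other end has C7-C5 measuring 1.54 Å at the product end of the path and C4-N2 measuring 1.48 Å. The saddle point itself, with a single imaginary frequency of 727i cm-1, has 2.25 Å for C7-C5 and 2.38 Å for C4-N2 and 2.19 Å for C4-C5 and 2.50 Å for C7-N2 at the transition state.

Now how far each bond has come. Note for later that by bond order is meant the Wiberg bond order in the IAO basis, by charge the IAO charge. In the breaking pair, the bond order of C7-N2 at the transition state, 0.04, is smaller than that of C4-C5, 0.34. C7-N2 has made 96% of its change in bond order at the transition state, and C4-C5 has made 66% of its change in bond order. On the forming side, the bond order of C7-C5 at the transition state, 0.26, and that of C4-N2, 0.24, are about the same. C7-C5 has made 26% of its change in bond order at the transition state, and C4-N2 has made 22% of its change in bond order.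

What happens to the charge on N2? The calculation has -0.27 e on N2 at the reactant end of the path and -0.57 e on N2 at the transition state.

As for the sequence, along the path C7-C5 lags behind C7-N2, and along the path C7-N2 changes before C4-N2. The path runs in one stage. On average the four forming and breaking bonds stand at 53% of their change in bond order at the transition state, and the saddle point is central.

How high is the saddle point? What follows is electronic energy at B3LYP-D3(BJ)/def2-SVP in the gas phase wherever nothing else is named, with each barrier counted from the minimum at the reactant end of the path. Computed, the climb is a barrier of 97.1 kcal/mol in electronic energy above the minimum at the reactant end of the path at B3LYP-D3(BJ)/def2-SVP in the gas phase. The step ends with a reaction energy of 1.5 kcal/mol in electronic energy between the minima at the two ends of the path at B3LYP-D3(BJ)/def2-SVP in the gas phase. For steps much like this one the more reliable ωB97M-V/def2-TZVP puts the barrier about 9 kcal/mol higher than B3LYP-D3(BJ)/def2-SVP does, which would make it about 106 kcal/mol for this step.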